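I begin with the drawings. One member reacts as `COC(=O)C[C:4](=[O:6])[CH:8]=[C:5]=[O:1].FC(F)(F)[CH:3]=[O:10]>>COC(=O)C[C:4]1=[CH:8][C:5](=[O:1])[O:10][C@H:3](C(F)(F)F)[O:6]1`. The other reacts as `CC(C)O[C:4](=[O:6])[CH:8]=[C:5]=[O:1].FC(F)(F)[CH:3]=[O:10]>>CC(C)O[C:4]1=[CH:8][C:5](=[O:1])[O:10][C@@H:3](C(F)(F)F)[O:6]1`. The aldehyde is the same in both, with the trifluoromethyl group on C3. The ketene end is the same too: C8 is joined to C5, and C5 is joined to O1. I now find the one difference. It sits on C4. In one member C4 carries a methylene carbon that leads on to an ester group, the (methoxycarbonyl)methyl group. In the other C4 carries the oxygen of an isopropoxy group. What must happen? Two bonds form, O6-C3 and C5-O10. C4-C8 rises to a double bond, and O6-C4, C5-C8 and C3-O10 each drop to a single bond. C4 itself forms no new bond. The varied group stands right beside O6, so it sits next to one end of the new O6-C3 bond.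

What would one expect from the structures alone? The forecaster reasoned that C3 would need a good oxygen nucleophile. The forecaster expected the alkoxy lone pair of the isopropoxy member to push electron density onto O6. The forecaster judged that the ester in the other member's chain would be too remote to act. It reasoned that any loss of electrophilicity at C5 would cost less than the gain at O6. The forecaster concluded that the isopropoxy member would have the lower barrier, and that a definite gap would separate the two members.

What follows is electronic energy at ωB97M-V/def2-TZVP on geometries from B3LYP-D3(BJ)/def2-SVP in the gas phase wherever nothing else is named, with each barrier counted from the complex of the two partners. The blind forecast that the isopropoxy member would have the lower barrier does not hold: the barrier in electronic energy above the complex of the two partners at ωB97M-V/def2-TZVP//B3LYP-D3(BJ)/def2-SVP in the gas phase for the isopropoxy member, 9.6 kcal/mol, is higher than that for the (methoxycarbonyl)methyl member, 7.5 kcal/mol. As for the size of the gap, the blind forecast of 2.0 kcal/mol for the gap by which the isopropoxy member would lie below the other, both barriers taken in electronic energy above the complex of the two partners at ωB97M-V/def2-TZVP//B3LYP-D3(BJ)/def2-SVP in the gas phase, came out 4.1 kcal/mol too large. I write the result down once more from the other side: the barrier in electronic energy above the complex of the two partners at ωB97M-V/def2-TZVP//B3LYP-D3(BJ)/def2-SVP in the gas phase of the (methoxycarbonyl)methyl member lies 2.1 kcal/mol below that of the isopropoxy member.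

Now I go to the saddle points, one bond at a time. I begin with O6-C3, the bond beside the change. O6-C3 at the transition state of the (methoxycarbonyl)methyl member, 1.96 Å, is longer than that bond at the transition state of the isopropoxy member, 1.92 Å. By bond order is meant the Wiberg bond order in the IAO basis, at B3LYP-D3(BJ)/def2-SVP. Measured that way, the share of its change in bond order that O6-C3 has made at the transition state of the isopropoxy member, 34%, and that at the transition state of the (methoxycarbonyl)methyl member, 30%, are about the same.

Then I cross to the ketene carbon and take C5-O10. C5-O10 at the transition state of the isopropoxy member, 2.02 Å, is shorter than that bond at the transition state of the (methoxycarbonyl)methyl member, 2.09 Å. In bond order, the share of its change in bond order that C5-O10 has made at the transition state of the (methoxycarbonyl)methyl member, 21%, is smaller than that at the transition state of the isopropoxy member, 27%.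

I put the two new bonds beside each other inside each member. O6-C3 at the transition state of the (methoxycarbonyl)methyl member, 1.96 Å, is shorter than C5-O10, 2.09 Å. O6-C3 at the transition state of the isopropoxy member, 1.92 Å, is shorter than C5-O10, 2.02 Å. Where do both saddle points stand on the path? The transition state is early in both members.

Where does each path end? The reaction energy in electronic energy between the minima at the two ends of the path at ωB97M-V/def2-TZVP//B3LYP-D3(BJ)/def2-SVP in the gas phase for the isopropoxy member, -14.5 kcal/mol, is higher than that for the (methoxycarbonyl)methyl member, -25.4 kcal/mol.

Does the C5-O10 distance at the transition state go along with the barrier here?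

In this pair the lower barrier in electronic energy above the complex of the two partners at ωB97M-V/def2-TZVP//B3LYP-D3(BJ)/def2-SVP in the gas phase goes with the longer C5-O10 distance at the transition state.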